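What could a forecaster see before any calculation? The structures, the bond that breaks, the level and the medium lay open to it; every energy, length and bond order lay hidden. The step in question is `C[C:3]1(C)[CH:6]=[CH:4][C:8](Oc2ccccc2)=[CH:1][S:7]1>>C[C:3](C)=[CH:6]/[CH:4]=[C:8](/Oc1ccccc1)[CH:1]=[S:7]`. In the drawn reactant, S7 and C3 are joined inside a six-membered ring, C3 carries two methyl groups and C8 carries a phenoxy group. The step drawn here, read from left to right, is a six-electron ring opening of a 2H-thiopyran, in which the bond from sulfur to the saturated ring carbon breaks, to an open-chain thiocarbonyl compound with a cis middle double bond. As drawn, S7-C3 breaks. S7-C1 rises to a double bond, C3-C6 rises to a double bond and C4-C8 rises to a double bond, while C6-C4 drops to a single bond and C8-C1 drops to a single bond.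

What should such a change cost? The forecaster reasoned that the two methyl groups on C3 would stabilise the new alkene and lower the barrier. It expected the phenoxy group on C8 to ease the making of the carbon-sulfur double bond. The forecaster argued that this double bond would be weak next to the single bond it replaces, which is wrong for the double bond as a whole and true only of its π part. The open chain should then lie above the ring, and the transition state should feel that. The forecaster judged these effects against each other and guessed a value for the barrier. The forecaster expected S7-C3 to be stretched at the transition state and guessed a length for it. The forecaster reasoned that delocalisation around the ring would stabilise the transition state even with that bond stretched. It concluded that the transition state would be central.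

Now the calculation. What follows is electronic energy at ωB97M-V/def2-TZVP on geometries from B3LYP-D3(BJ)/def2-SVP in the gas phase wherever nothing else is named, with each barrier counted from the minimum at the reactant end of the path. Does the path break into parts? The path has a single stage. What does the opening cost from one end to the other? The calculation arrives at a reaction energy in electronic energy between the minima at the two ends of the path at ωB97M-V/def2-TZVP//B3LYP-D3(BJ)/def2-SVP in the gas phase that comes to 23.4 kcal/mol. And how high is the pass between the two ends? The climb comes out as a barrier of 31.2 kcal/mol in electronic energy above the minimum at the reactant end of the path at ωB97M-V/def2-TZVP//B3LYP-D3(BJ)/def2-SVP in the gas phase. The blind forecast of 28.0 kcal/mol for the barrier in electronic energy above the minimum at the reactant end of the path at ωB97M-V/def2-TZVP//B3LYP-D3(BJ)/def2-SVP in the gas phase lies 3.2 kcal/mol under the calculated value.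

The next thing to know is how far S7-C3 must stretch to get there. The optimised structures have S7-C3 at 1.86 Å at the reactant end of the path and S7-C3 at 2.60 Å at the transition state. The forecast of 2.35 Å for S7-C3 is 0.25 Å shorter than the calculated value.

Bonding and charge need their own measure: by bond order is meant the Wiberg bond order in the IAO basis, by charge the IAO charge, at B3LYP-D3(BJ)/def2-SVP. Has charge moved between the two atoms of the breaking bond? The sulfur end goes from a charge of 0.16 e on S7 at the reactant end of the path to a charge of -0.05 e on S7 at the transition state. The carbon end goes from a charge of -0.01 e on C3 at the reactant end of the path to a charge of 0.12 e on C3 at the transition state. What has become of the ring bonds? The transition state has a bond order of 1.54 for S7-C1, a bond order of 1.44 for C3-C6 and a bond order of 1.38 for C4-C8. It also has a bond order of 1.39 for C6-C4 and a bond order of 1.34 for C8-C1. And the bond that breaks? The saddle point keeps a bond order of 0.31 for S7-C3, and S7-C3 has made 70% of its change in bond order. Where on the path does that place the transition state? The blind forecast that the transition state would be central does not hold: this is a late transition state.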